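Question: for the addition of `CC(=O)C#[N+][O-]` to `O=[N+]([O-])/C=C/C(F)(F)F`, what is meant by "the barrier", and from where and with what is it counted?

Start with the structures as drawn. In `CC(=O)[C:7]#[N+:5][O-:3]` the carbon C7 carries an acetyl group and is triply bonded to N5, which bears a formal positive charge; O3 sits at the end of the chain with a formal negative charge. In `O=[N+]([O-])/[CH:9]=[CH:4]/C(F)(F)F` the two alkene carbons are each substituted: C9 carries the nitro group and C4 carries the trifluoromethyl group, on opposite sides of the double bond. The product `CC(=O)[C:7]1=[N:5][O:3][C@@H:4](C(F)(F)F)[C@@H:9]1[N+](=O)[O-]` is a ring of five atoms. Two bonds form: C7-C9 is a new bond, and O3-C4 is a new bond. C9-C4 drops to a single bond, and the triple bond between C7 and N5 is drawn as a double bond in the product. At the transition state the reacting atoms form a ring of five atoms.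

One saddle point, then, and two partners that meet. How high does it lie? From which zero is the height taken? What do other levels give on the same geometries?

A convention comes before any energy: energies are given in electronic energy at ωB97M-V/def2-TZVP//B3LYP-D3(BJ)/def2-SVP in the gas phase, unless something else is named, and a barrier is counted from the separated molecules. On that footing the saddle point has a barrier of 9.8 kcal/mol in electronic energy above the separated molecules at ωB97M-V/def2-TZVP//B3LYP-D3(BJ)/def2-SVP in the gas phase.

Now the starting point of the count. The two partners form a complex on the way to the saddle point, and this complex is a zero of its own. Counted from it, the same saddle point shows a barrier of 16.0 kcal/mol in electronic energy above the complex of the two partners at ωB97M-V/def2-TZVP//B3LYP-D3(BJ)/def2-SVP in the gas phase. At the level of the geometry itself, counted from the complex of the two partners the barrier in electronic energy at B3LYP-D3(BJ)/def2-SVP in the gas phase is 9.0 kcal/mol higher than counted from the separated molecules. The depth of the complex is no sharp number here: in a double-zeta basis close partners borrow each other's basis functions, and that lowers both the complex and the transition state by a few kcal/mol against the separated molecules.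

Now the level of theory, with nothing re-optimised. Side by side, with the saddle point and the minima on both sides kept as optimised at B3LYP-D3(BJ)/def2-SVP, the barrier in electronic energy above the separated molecules in the gas phase comes to 4.7 kcal/mol at B3LYP-D3(BJ)/def2-SVP, 7.3 kcal/mol at M06-2X/6-31G(d), 12.7 kcal/mol at M06-2X/def2-TZVP, 4.8 kcal/mol at PBE0-D3(BJ)/def2-SVP and 9.8 kcal/mol at ωB97M-V/def2-TZVP. Each of these can be set against the geometry's own level. For the first, in electronic energy in the gas phase, the change from B3LYP-D3(BJ)/def2-SVP to M06-2X/6-31G(d)//B3LYP-D3(BJ)/def2-SVP raises the barrier, counted from the separated molecules, by 2.7 kcal/mol. For the same functional with the other basis, in electronic energy in the gas phase, the change from B3LYP-D3(BJ)/def2-SVP to M06-2X/def2-TZVP//B3LYP-D3(BJ)/def2-SVP raises the barrier, counted from the separated molecules, by 8.0 kcal/mol. For the remaining one, in electronic energy in the gas phase, the change from B3LYP-D3(BJ)/def2-SVP to PBE0-D3(BJ)/def2-SVP//B3LYP-D3(BJ)/def2-SVP moves the barrier, counted from the separated molecules, by 0.1 kcal/mol, which counts as about the same.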